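Question: for the reaction `CC[C@H:8]1[CH2:1][CH:2]=[N:5]1>>CC/[CH:8]=[N:5]/[CH:2]=[CH2:1]`, which bonds have to be made and broken, what does each reacting atom bear, and what barrier does the step have?

The step drawn here, read from left to right, is a four-electron ring opening of a 1-azetine.

The bond that has to break is C1-C8, a single bond of the four-membered ring. No bond forms between atoms that were apart in the reactant. The other three changes are changes of order along the atoms that stay linked: C1-C2 rises to a double bond, N5-C8 rises to a double bond, and C2-N5 drops to a single bond.

The reactant is `CC[C@H:8]1[CH2:1][CH:2]=[N:5]1`. Its ring holds three carbons and one nitrogen, and going round it one meets C8, C1, C2 and N5, with N5 bonded back to C8. C1 is a methylene carbon: it bears two hydrogens and is bonded to C8 and C2. C2 bears one hydrogen and carries the ring's one double bond, to N5. N5 bears no hydrogen and no formal charge, and its single bond runs to C8. C8 bears one hydrogen and an ethyl group, the one substituent on the ring, and it is the one stereocentre of the molecule. The two carbons of the ethyl group carry no labels, and none of their bonds stands among the changes. All four ring atoms are reacting atoms, and every ring bond changes.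

The product `[CH2:1]=[CH:2]/[N:5]=[CH:8]/CC` has no ring and no stereocentre. It is an open chain of the four labelled atoms, with a methylene end at C1 and, at C8, the ethyl group and one hydrogen.

B3LYP-D3(BJ)/def2-SVP, gas phase, for energies, geometries and harmonic frequencies alike; in this class one molecule passes through the saddle point, and both barriers count from the reactant at its lowest located minimum. Zero-point energy is what a molecule's vibrations keep at absolute zero; a barrier takes in its change from starting point to saddle point. This reaction's barrier: 31.9 kcal/mol in electronic energy, 30.3 kcal/mol with zero-point energy; the correction is -1.6 kcal/mol. In the 329 reactions counted for this class the median correction is -1.8 kcal/mol, four in five from -2.1 kcal/mol to -1.5 kcal/mol. For a further reaction of the class: its electronic barrier less 1.8 kcal/mol, margin 0.3 kcal/mol: enough in at least four of five counted reactions. Here: 30.1 kcal/mol with the median correction, 30.3 kcal/mol by the calculation: 0.2 kcal/mol apart, inside the margin.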